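`C/[N+:2]([CH2-:3])=[CH:6]\c1ccc(F)cc1.Br[C:5]#[CH:8]`

Let us start with the ring on the board: the five reacting atoms N2, C3, C5, C8 and C6, and it is in this ring that the bonds change. Written out, the step is `C/[N+:2]([CH2-:3])=[CH:6]\c1ccc(F)cc1.Br[C:5]#[CH:8]>>C[N:2]1[CH2:3][C:5](Br)=[CH:8][C@@H:6]1c1ccc(F)cc1`. The step drawn here, read from left to right, is a 1,3-dipolar cycloaddition of an azomethine ylide to an alkyne.

On the left, N2 carries a methyl group and the formal positive charge. It is bonded to C3, a methylene end with the formal negative charge, and through a double bond to C6, which bears the fluorophenyl ring and one hydrogen. The alkyne has bromine on C5 and hydrogen on C8. The drawing pairs C3 with C5, the carbon that holds bromine, and C6 with C8, the carbon that holds hydrogen. Two bonds form: C6-C8 and C3-C5. C6-N2 drops to a single bond. C8-C5 is drawn triple on the left and double on the right. On the right, we read a five-membered ring with N2 in it, no formal charges, bromine on C5 and hydrogen on C8. C6 keeps its hydrogen and its fluorophenyl ring, and C3 stays a methylene group.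

We now walk the path, and two conventions go up on the board. Energies are given in electronic energy at B3LYP-D3(BJ)/def2-SVP in the gas phase, unless something else is named, and a barrier is counted from the complex of the two partners. By bond order is meant the Wiberg bond order in the IAO basis, by charge the IAO charge.

Our eyes go to C6 and C8, and to C3 and C5. In the calculation, 1% into the stretch of the path in which the bonds change, the electronic energy at B3LYP-D3(BJ)/def2-SVP in the gas phase stands at 1.5 kcal/mol above the complex of the two partners; C6-C8 is 2.80 Å long (bond order 0.06), C3-C5 is 2.83 Å long (0.06).

Where on this path does the transition state lie? The transition state comes at 18% of the stretch of the path in which the bonds change. The climb to that saddle point comes out as a 2.4 kcal/mol barrier in electronic energy above the complex of the two partners at B3LYP-D3(BJ)/def2-SVP in the gas phase. Beside it stands a 2.8 kcal/mol barrier in electronic energy above the complex of the two partners at ωB97M-V/def2-TZVP//B3LYP-D3(BJ)/def2-SVP in the gas phase.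

How far have the two forming bonds come at that saddle point? The two forming bonds have made 14% of their change in bond order at the transition state, on average: by that measure (under 40% early, over 60% late) it is early; where it lies on the way, in per cent of the stretch, is another measure. The path runs in one stage.

We walk on, and we keep our eyes on the same two pairs, C6 with C8 and C3 with C5. Then, on the computed path, 49% into the stretch of the path in which the bonds change, the electronic energy at B3LYP-D3(BJ)/def2-SVP in the gas phase stands at 9.8 kcal/mol below the complex of the two partners; C6-C8 is 2.34 Å long (bond order 0.44), C3-C5 is 2.07 Å long (0.59). The point at 49% of that stretch is not the path's end: its energy stands 69.6 kcal/mol above the minimum at the product end of the path. The calculation assigns the step a reaction energy of -79.4 kcal/mol in electronic energy between the minima at the two ends of the path at B3LYP-D3(BJ)/def2-SVP in the gas phase.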